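At the reactant end of the path no bond has started to change, and the step as a whole is drawn `C[N:3]1[C:5](=O)[CH2:4][C@H:7]1c1c(F)c(F)c(F)c(F)c1F>>C[N:3]=[C:5]=O.Fc1c(F)c(F)c([CH:7]=[CH2:4])c(F)c1F`. The step drawn here, read from left to right, is a [2+2] cycloreversion of a beta-lactam to an alkene and an isocyanate. The molecule at this end is `C[N:3]1[C:5](=O)[CH2:4][C@H:7]1c1c(F)c(F)c(F)c(F)c1F`, and its core is a four-membered ring of one nitrogen and three carbons. Going round that ring, N3 is bonded to C5 and to C7, C5 is bonded to C4, and C4 is bonded to C7. N3 carries a methyl group and is the amide nitrogen of the lactam. C5, its neighbour in the ring, is the carbonyl carbon and carries the oxygen as a double bond. C4 is a methylene carbon: it carries two hydrogens and no other group. C7 carries one hydrogen and a pentafluorophenyl group, attached directly through a ring carbon of the arene, and two of the five fluorines stand on the aryl carbons next to that attachment point. C7 is the only stereocentre drawn in the reactant, and neither product has one.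

Two bonds of the four-membered ring break in this step: C4-C5 and C7-N3. These two share no atom; they are opposite edges of the ring. The remaining two ring bonds stay in place and change in order: C4-C7 rises to a double bond, and N3-C5 rises to a double bond. The ring therefore comes apart into two neutral molecules, each made of two of its atoms. N3 and C5 end up in `C[N:3]=[C:5]=O`, with the methyl group still on N3 and the oxygen still on C5, so that C5 carries two double bonds, one to N3 and one to oxygen. C4 and C7 end up in `[CH2:4]=[CH:7]c1c(F)c(F)c(F)c(F)c1F`, where C4 is the terminal methylene end of the alkene and C7 carries its hydrogen and the pentafluorophenyl group. Of the four ring atoms, C4 alone bears nothing beyond hydrogen. The bonds of the methyl group and of the aryl ring stand outside the list of bonds that change.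

At B3LYP-D3(BJ)/def2-SVP in the gas phase: electronic energies, counted from the minimum at the reactant end of the path; a bond's progress is the share made of its change in Wiberg bond order between the path's two ends. The barrier comes to 52.1 kcal/mol, the reaction energy to +9.8 kcal/mol. The saddle point in numbers: C4-C5 1.71 Å (bond order 0.65) and C7-N3 2.46 Å (bond order 0.16). On the mean the two breaking bonds have come 57% of their way at the saddle point; the 34 steps of its class computed alike show a median of 66%, eight of ten between 55% and 66%: this step lies inside that span. Of these steps the half with a reaction energy of +13.8 kcal/mol or under has its saddle points at a median of 62%, the other half at 66%: in this class the two halves do not part clearly; this step is of the less uphill half. Beside two other classes computed alike, from the most downhill on, each with its median reaction energy and the median of how far the bonds have come at its saddle points: 78 steps of the kind a Diels-Alder reaction with an alkyne as the dienophile: -54.9 kcal/mol, 29%; 120 steps of the kind a propargyl Claisen-type [3,3]-sigmatropic rearrangement to an allene: -24.9 kcal/mol, 38%; this step's own class, 34 steps: +13.8 kcal/mol, 66%. Over the steps of this step's class the bond in C4-C5's place is the further along at the saddle point in 0 of every 100, the one in C7-N3's place in 94; in 6 the two are level or no call can be made; in this step C7-N3 is the further along.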